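`CS(=O)(=O)[N:1]=[N+:4]=[N-:9].c1csc([C:3]#[CH:6])c1`

What does one group on C3 do to the barrier of this ring closure?

I start from the drawing: `CS(=O)(=O)[N:1]=[N+:4]=[N-:9].c1csc([C:3]#[CH:6])c1>>CS(=O)(=O)[n:1]1[n:4][n:9][cH:6][c:3]1-c1cccs1`. The three nitrogens N1, N4 and N9 form a chain, and N1 carries the methylsulfonyl group. C3 and C6 are the two carbons of the triple bond. C3 bears the 2-thienyl group, and C6 bears a hydrogen. Two bonds form: N1-C3 and N9-C6. The product, `CS(=O)(=O)n1nncc1-c1cccs1`, holds a five-membered ring.

Now the partner member: `CS(=O)(=O)[N:1]=[N+:4]=[N-:9].COB(OC)[C:3]#[CH:6]>>COB(OC)[c:3]1[n:1](S(C)(=O)=O)[n:4][n:9][cH:6]1`. The nitrogen chain stays as it was. The dimethoxyboryl group now stands on C3, in the place of the 2-thienyl group. The changed group sits directly on an atom that gains a bond, and C6 keeps its hydrogen.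

That leaves me with questions. Does the barrier change at all, and in which direction? Does the change show up in N1-C3, the bond at the changed atom? Does it reach N9-C6, at the other end of the chain? Does it touch the reacting atoms themselves? Does it touch where the step ends?

I settle the barrier now. Here the level is ωB97M-V/def2-TZVP//B3LYP-D3(BJ)/def2-SVP in the gas phase, energies are told in electronic energy and a barrier is measured from the separated molecules, save where something else is named. Next comes the swap itself: going from the dimethoxyboryl member to the 2-thienyl member raises the barrier in electronic energy above the separated molecules at ωB97M-V/def2-TZVP//B3LYP-D3(BJ)/def2-SVP in the gas phase by 4.9 kcal/mol, from 15.6 kcal/mol to 20.5 kcal/mol.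

Now I look inside each transition state. The charges are IAO charges and the bond orders are of Wiberg's kind, in the IAO basis, at B3LYP-D3(BJ)/def2-SVP. The transition state is early in both members. I take N1-C3 at the changed atom, then N9-C6, then the reacting atoms one by one. The two members are about the same in the share of its change in bond order that N1-C3 has made, the share of its change in bond order that N9-C6 has made, the charge on N9 and the charge on C6, all at the transition state.

I move on to the two atoms of N1-C3. C3 carries the changed group, and I check it now. The charge on C3 at the transition state of the 2-thienyl member, 0.03 e, is more positive than that at the transition state of the dimethoxyboryl member, -0.10 e. N1 is its partner in the new bond, and it carries the methylsulfonyl group in both members. The charge on N1 at the transition state of the dimethoxyboryl member, -0.46 e, is more positive than that at the transition state of the 2-thienyl member, -0.50 e.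

One question remains open: where does the step end? The reaction energy in electronic energy between the separate, relaxed molecules of the two sides at ωB97M-V/def2-TZVP//B3LYP-D3(BJ)/def2-SVP in the gas phase for the dimethoxyboryl member, -63.7 kcal/mol, and that for the 2-thienyl member, -63.3 kcal/mol, are about the same.

I end with one check on the barriers. The barrier in electronic energy above the separated molecules at B3LYP-D3(BJ)/def2-SVP in the gas phase for the dimethoxyboryl member, 6.7 kcal/mol, is lower than that for the 2-thienyl member, 13.3 kcal/mol.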